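Student: When someone quotes the barrier for methyl nitroso adding across cyanofuran, which number do they mean?

Tutor: Look at the drawn structures before any number. The furan `N#C[c:4]1[cH:6][cH:8]o[cH:5]1` has five ring atoms. C5 and C8 each stand next to the ring oxygen, and C4, the neighbour of C5, bears the cyano group. In `C[N:7]=[O:3]` the nitrogen N7 carries a methyl group and is doubly bonded to O3. In the product `C[N:7]1[C@@H:5]2O[C@@H:8]([CH:6]=[C:4]2C#N)[O:3]1` the new bonds are C5-N7 and C8-O3, N7-O3 has dropped to a single bond, the ring oxygen has become a bridge, and the remaining carbon-carbon double bond lies at C4-C6. The reacting atoms form a ring of six at the transition state, in the endo shape.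

From the structures alone, the forecaster reasoned that the nitroso group has a weak pi bond, so that its additions should be facile and the trade for two sigma bonds rewarding. It reasoned that the furan would give up its cyclic stabilisation, which should temper the energy released. The forecaster thought the cyano group would pull electron density out of the diene, and that this should push the barrier up somewhat while leaving the final energy alone.

Now a convention is needed: barriers are counted from the separated molecules; unless something else is named they are given in electronic energy, in the gas phase, at ωB97M-V/def2-TZVP//B3LYP-D3(BJ)/def2-SVP. For this saddle point the calculation gives a barrier of 18.6 kcal/mol in electronic energy above the separated molecules at ωB97M-V/def2-TZVP//B3LYP-D3(BJ)/def2-SVP in the gas phase. On that height, the blind forecast of 15.0 kcal/mol for the barrier in electronic energy above the separated molecules at ωB97M-V/def2-TZVP//B3LYP-D3(BJ)/def2-SVP in the gas phase was 3.6 kcal/mol too low. The adduct lies at a reaction energy of -6.0 kcal/mol in electronic energy between the separate, relaxed molecules of the two sides at ωB97M-V/def2-TZVP//B3LYP-D3(BJ)/def2-SVP in the gas phase. The blind forecast of -11.0 kcal/mol for the reaction energy in electronic energy between the separate, relaxed molecules of the two sides at ωB97M-V/def2-TZVP//B3LYP-D3(BJ)/def2-SVP in the gas phase was 5.0 kcal/mol too low.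

The same saddle point carries other numbers as well: on the geometries optimised at B3LYP-D3(BJ)/def2-SVP, the saddle point's and those of the minima on both sides, the barrier in electronic energy above the separated molecules in the gas phase comes to 12.1 kcal/mol at B3LYP-D3(BJ)/def2-SVP, 17.9 kcal/mol at B3LYP/6-31G(d), 15.7 kcal/mol at M06-2X/6-31G(d), 18.7 kcal/mol at M06-2X/def2-TZVP and 18.6 kcal/mol at ωB97M-V/def2-TZVP. Seen as shifts against the level of the geometry, going from B3LYP-D3(BJ)/def2-SVP to B3LYP/6-31G(d)//B3LYP-D3(BJ)/def2-SVP, in electronic energy in the gas phase, raises the barrier, counted from the separated molecules, by 5.8 kcal/mol. Likewise, going from B3LYP-D3(BJ)/def2-SVP to M06-2X/6-31G(d)//B3LYP-D3(BJ)/def2-SVP, in electronic energy in the gas phase, raises the barrier, counted from the separated molecules, by 3.6 kcal/mol. With the triple-zeta variant of that functional, going from B3LYP-D3(BJ)/def2-SVP to M06-2X/def2-TZVP//B3LYP-D3(BJ)/def2-SVP, in electronic energy in the gas phase, raises the barrier, counted from the separated molecules, by 6.6 kcal/mol.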